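Which bonds have to be made, and which broken, in this step? Put the reaction on the board: `CC(=O)[CH:2]=[N+:4]=[N-:3].CS(=O)(=O)/[N:1]=[CH:9]/C>>CC(=O)[C@@H:2]1[N:4]=[N:3][N:1](S(C)(=O)=O)[C@@H:9]1C`. The step drawn here, read from left to right, is a 1,3-dipolar cycloaddition of a diazo compound to an imine.

Now take the bonds by their labels. C2-C9 forms, joining the two carbons, and N3-N1 forms, joining the end nitrogen of the diazo unit to the imine nitrogen. And what breaks? No bond breaks outright. C2-N4 drops to a single bond, and C9-N1 drops to a single bond. N3 and N4 are drawn doubly bonded on both sides of the arrow, so you read no change between them from the drawing.

What does each molecule bring to these bonds? The diazo compound is also a ketone: C2 carries one hydrogen and an acetyl group and is double-bonded to N4, which bears the formal plus charge, while N3 at the end bears the formal minus charge. In the imine, N1 carries a methanesulfonyl group, and C9 carries one hydrogen and a methyl group. Which atoms take part, then? You have C2, N4, N3, N1 and C9, and at the saddle point they form a ring of five atoms.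

What is new in the product? You get a five-membered ring of two carbons and three nitrogens, with no formal charge left, and C2 and C9 are now drawn as stereocentres.

Both barriers are electronic energies in the gas phase, counted from the separated molecules, on geometries from B3LYP-D3(BJ)/def2-SVP. -1.4 kcal/mol: by so much this step's barrier moves from M06-2X/def2-TZVP, 15.5 kcal/mol, to ωB97M-V/def2-TZVP, 14.1 kcal/mol. Over 54 steps of the class, computed alike, that change has a median of -1.8 kcal/mol; its middle eight tenths run from -2.4 kcal/mol to -0.9 kcal/mol: this step lies inside that span. The barrier at M06-2X/def2-TZVP with the class's median added came within 0.9 kcal/mol of the barrier at ωB97M-V/def2-TZVP in eight of ten or more of these steps: allow for as much on a next step of the class. This step's own sum, 13.7 kcal/mol, misses its barrier at ωB97M-V/def2-TZVP by 0.4 kcal/mol: within the allowance; with nothing added the two barriers lie 1.4 kcal/mol apart; this step is one of the 54 steps counted.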